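Notes to self on this cycloaddition, read from the structures up.

All four paths start from the same two molecules and make the same kind of ring closure. The dipole is `C[C:2]1=[N+:7]([O-:3])CCC1`. Its ring has five members, four carbons and a nitrogen. C2 carries a methyl group and a double bond to N7, N7 carries the formal plus charge, and O3 sits on N7 with the formal minus charge. The alkene is `C/[CH:8]=[CH:1]/C(F)(F)F`, with the methyl group on C8 and the trifluoromethyl group on C1. The ends of the dipole, C2 and O3, each pick up one alkene carbon, and two new bonds form on every path. In every product, C2-N7 drops to a single bond and C1-C8 drops to a single bond. N7 stays bonded to both C2 and O3 throughout, and the two alkene carbons stay bonded to each other.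

Now the fork. The alkene can go on in two orientations, and the new bonds differ between them. With the methyl-bearing carbon at oxygen, O3-C8 forms and C2-C1 forms: `C[C:2]1=[N+:7]([O-:3])CCC1.C/[CH:8]=[CH:1]/C(F)(F)F>>C[C@@:2]12CCC[N:7]1[O:3][C@@H:8](C)[C@@H:1]2C(F)(F)F`. With the methyl-bearing carbon at carbon, O3-C1 forms and C2-C8 forms: `C[C:2]1=[N+:7]([O-:3])CCC1.C/[CH:8]=[CH:1]/C(F)(F)F>>C[C@:2]12CCC[N:7]1[O:3][C@@H:1](C(F)(F)F)[C@@H:8]2C`. Each orientation then splits by name, exo or endo, with methyl as the reference group. The bonds stay the same within a pair, and the products are different stereoisomers. The exo and endo products with C8 on oxygen are `C[C@@H:8]1[O:3][N:7]2CCC[C@@:2]2(C)[C@H:1]1C(F)(F)F` and `C[C@H:8]1[O:3][N:7]2CCC[C@@:2]2(C)[C@@H:1]1C(F)(F)F`. Those with C8 on carbon are `C[C@H]1[C@H](C(F)(F)F)ON2CCC[C@]12C` and `C[C@@H]1[C@@H](C(F)(F)F)ON2CCC[C@]12C`.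

Open points to work through: how long are the two new bonds at each transition state? What barrier does each path have? Within a pair, how do exo and endo compare, and how do the two orientations compare? What charges do the alkene carbons carry at the saddle points? And what happens to the reaction energies?

A definition for the charges: by bond order is meant the Wiberg bond order in the IAO basis, by charge the IAO charge, at B3LYP-D3(BJ)/def2-SVP.

Geometry comes ahead of any energy. With C8 on oxygen, the optimised structures have C2-C1 at 2.25 Å and O3-C8 at 1.93 Å at the transition state of the exo methyl-bearing carbon at oxygen path, and the partner has C2-C1 at 2.25 Å and O3-C8 at 1.97 Å at the transition state of the endo methyl-bearing carbon at oxygen path. Turning to C8 on carbon, the saddle points show C2-C8 at 2.14 Å and O3-C1 at 2.05 Å at the transition state of the exo methyl-bearing carbon at carbon path and C2-C8 at 2.16 Å and O3-C1 at 2.02 Å at the transition state of the endo methyl-bearing carbon at carbon path. Where do these saddle points sit along their paths? The transition state is central in all four paths.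

Next, the alkene carbons. One saddle point has a charge of -0.29 e on C1 at the transition state of the exo methyl-bearing carbon at oxygen path alongside a charge of -0.01 e on C8. Its endo partner has a charge of -0.29 e on C1 at the transition state of the endo methyl-bearing carbon at oxygen path alongside a charge of -0.02 e on C8. The other orientation brings a charge of -0.17 e on C8 at the transition state of the exo methyl-bearing carbon at carbon path alongside a charge of -0.14 e on C1. Its endo partner carries a charge of -0.17 e on C8 at the transition state of the endo methyl-bearing carbon at carbon path alongside a charge of -0.14 e on C1.

Energies now. Energies are given in electronic energy at ωB97M-V/def2-TZVP//B3LYP-D3(BJ)/def2-SVP in the gas phase and a barrier is counted from the separated molecules, unless something else is named. In the calculation, in rising order of the barrier in electronic energy above the separated molecules at ωB97M-V/def2-TZVP//B3LYP-D3(BJ)/def2-SVP in the gas phase: the exo methyl-bearing carbon at oxygen path, 9.9 kcal/mol; the endo methyl-bearing carbon at oxygen path, 13.8 kcal/mol; the endo methyl-bearing carbon at carbon path, 15.8 kcal/mol, and the exo methyl-bearing carbon at carbon path, 16.7 kcal/mol, about the same.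

Back to the pair with C8 on oxygen, exo against endo: the barrier in electronic energy above the separated molecules at ωB97M-V/def2-TZVP//B3LYP-D3(BJ)/def2-SVP in the gas phase of the exo methyl-bearing carbon at oxygen path lies 3.9 kcal/mol below that of the endo methyl-bearing carbon at oxygen path. The exo methyl-bearing carbon at oxygen path is favoured over the endo methyl-bearing carbon at oxygen path, of the paths computed.

Across the fork, the comparison runs from the same exo path to both members of the other orientation. On the endo side, the barrier in electronic energy above the separated molecules at ωB97M-V/def2-TZVP//B3LYP-D3(BJ)/def2-SVP in the gas phase of the endo methyl-bearing carbon at carbon path lies 5.9 kcal/mol above that of the exo methyl-bearing carbon at oxygen path. On the exo side, the barrier in electronic energy above the separated molecules at ωB97M-V/def2-TZVP//B3LYP-D3(BJ)/def2-SVP in the gas phase of the exo methyl-bearing carbon at carbon path lies 6.8 kcal/mol above that of the exo methyl-bearing carbon at oxygen path. Over all four paths, the calculation comes to a range of 6.8 kcal/mol between the lowest and the highest value of the barrier in electronic energy above the separated molecules at ωB97M-V/def2-TZVP//B3LYP-D3(BJ)/def2-SVP in the gas phase in the series.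

The product side is the next entry. Computed for all four, in rising order of the reaction energy in electronic energy between the separate, relaxed molecules of the two sides at ωB97M-V/def2-TZVP//B3LYP-D3(BJ)/def2-SVP in the gas phase: the exo methyl-bearing carbon at oxygen path, -30.9 kcal/mol; the endo methyl-bearing carbon at carbon path, -29.4 kcal/mol, and the endo methyl-bearing carbon at oxygen path, -29.4 kcal/mol, and the exo methyl-bearing carbon at carbon path, -28.7 kcal/mol, about the same.

One check remains on the pair with C8 on oxygen. The exo member has a 4.5 kcal/mol barrier in electronic energy above the separated molecules at B3LYP-D3(BJ)/def2-SVP in the gas phase on the exo methyl-bearing carbon at oxygen path. The endo member has an 8.0 kcal/mol barrier in electronic energy above the separated molecules at B3LYP-D3(BJ)/def2-SVP in the gas phase on the endo methyl-bearing carbon at oxygen path.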